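Which bonds change in `COC(=O)[C:2]#[N+:8][S-:9].CN(c1ccccc1)[C:4]#[N:3]>>COC(=O)[c:2]1[n:8][s:9][c:4](N(C)c2ccccc2)[n:3]1`, and what barrier does this step have? The step drawn here, read from left to right, is a 1,3-dipolar cycloaddition of a nitrile sulfide to a cyano group.

The bonds to be made are C2-N3 and S9-C4, and no bond is broken outright. C2-N3 joins the carbon end of the nitrile sulfide to the terminal nitrogen of the cyano group, and S9-C4 joins the sulfur end of the nitrile sulfide to the cyano carbon. C2-N8 and N3-C4 are the bonds whose order changes: each is drawn as a triple bond in its reactant and as a ring bond in the product.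

The nitrile sulfide, `COC(=O)[C:2]#[N+:8][S-:9]`, is a chain of three atoms, C2, N8 and S9, with a formal positive charge on N8 and a formal negative charge on S9. C2 bears a methyl ester group, attached through its carbonyl carbon. The partner, `CN([C:4]#[N:3])c1ccccc1`, is a cyanamide: C4 is bonded to the terminal N3 and to an amine nitrogen that carries a methyl and a phenyl group.

In the product, `COC(=O)[c:2]1[n:8][s:9][c:4](N(C)c2ccccc2)[n:3]1`, a five-membered ring is new, its members C2, N8, S9, C4 and N3, and the formal charges on N8 and S9 are gone. C2 now bears the ester group, with N3 and N8 as its ring neighbours; C4 bears the amine nitrogen, with S9 and N3 as its ring neighbours.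

Geometries from B3LYP-D3(BJ)/def2-SVP; on them electronic energies in the gas phase, barriers from the separated molecules. +3.9 kcal/mol: by so much this step's barrier moves from B3LYP-D3(BJ)/def2-SVP, 4.8 kcal/mol, to ωB97M-V/def2-TZVP, 8.7 kcal/mol. The median move among 38 steps of its class computed alike is +3.6 kcal/mol; between +2.7 kcal/mol and +4.2 kcal/mol fall eight of ten moves: this step lies inside that span. For a next step of this class computed alike, add the class's median to its barrier at B3LYP-D3(BJ)/def2-SVP and allow 0.9 kcal/mol either way for the barrier at ωB97M-V/def2-TZVP: among the steps counted the allowance covered eight of ten or more. Before anything is added, this step's two barriers stand 3.9 kcal/mol apart; the class's median added gives a sum of 8.4 kcal/mol, 0.3 kcal/mol away: within the allowance. The 38 steps counted do not include this step.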